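`[CH2:2]=[N+:9]=[N-:1].Fc1ccc(C[C:5]#[CH:4])cc1>>Fc1ccc(C[C:5]2=[CH:4][N:1]=[N:9][CH2:2]2)cc1`

`C[CH:2]=[N+:9]=[N-:1].Fc1ccc(C[C:5]#[CH:4])cc1>>C[C@H:2]1[N:9]=[N:1][CH:4]=[C:5]1Cc1ccc(F)cc1`

As drawn, from left to right, either reaction is a 1,3-dipolar cycloaddition of a diazo compound to an alkyne.

The alkyne is the same in both reactions: a terminal alkyne with a para-fluorobenzyl group. The benzyl methylene sits on C5, and C4 is the end carbon with its hydrogen. The reacting chain of the diazo compound is also the same, with C2 joined to N9 and N9 joined to N1, a formal plus charge on N9 and a formal minus charge on N1. In the hydrogen member the diazo compound is diazomethane, and C2 is a plain methylene end. In the methyl member it is diazoethane, and C2 carries a methyl group in place of one of those hydrogens. That is the one change. It sits directly on C2, a reacting atom that takes on a new bond. In both members two bonds form, C2-C5 and N1-C4, and they close a five-membered ring of C2, N9, N1, C4 and C5. No bond breaks outright. C5-C4 drops to a double bond and C2-N9 drops to a single bond, while N9-N1 is drawn double on both sides. Each product is a neutral ring with the benzyl group on C5. In the methyl member's product, C2 has four different neighbours and is drawn as one mirror form.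

Which barrier is the lower is said only for gaps over 1.0 kcal/mol; the geometries come from the gas phase for both media; the zero of both barriers is the separated molecules; the barriers are given in electronic energy, all of them at B3LYP-D3(BJ)/def2-SVP. The barriers in the gas phase are 13.1 kcal/mol for the hydrogen member and 9.9 kcal/mol for the methyl member: the two lie 3.2 kcal/mol apart, and the methyl member has the lower barrier. The hydrogen member's barrier stands at 14.8 kcal/mol and the methyl member's at 12.0 kcal/mol in a conductor-like polarizable continuum model of acetonitrile; between the two lies a gap of 2.8 kcal/mol, the methyl member being the lower. From the gas phase to the conductor-like model of acetonitrile the hydrogen member's barrier moves by +1.7 kcal/mol and the methyl member's by +2.1 kcal/mol; the methyl member's barrier less the hydrogen member's makes a gap of -3.2 kcal/mol before the change and of -2.8 kcal/mol after, a move of 0.4 kcal/mol. Among 326 counted pairs that 312 reactions of the class form, by size, the median move is 1.5 kcal/mol for a barrier and 0.6 kcal/mol for a gap, and eight gaps of ten move by 1.4 kcal/mol or less; counted over the 225 pairs whose gap is called in the gas phase: the same order in the conductor-like model of acetonitrile in 203, the other order in 1, too close to call in 21; the count takes in this pair too. With a further pair of the class in view, take the gap in the gas phase as the estimate of the gap in the conductor-like model of acetonitrile, usually to within 1.4 kcal/mol; a barrier by itself moves by 1.5 kcal/mol in the median, at least twice as far as a gap (0.6 kcal/mol); none of these numbers says how accurate the continuum model is. With 0.4 kcal/mol, the move of this pair's gap lies within the allowance of 1.4 kcal/mol; the methyl member has the lower barrier in the gas phase and in the conductor-like model of acetonitrile alike: the order holds.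

How often such an estimate holds was counted on some computed cases of the class; for further cases it may hold less often.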